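I start with what the forecaster could see, and what not. It had the two drawn molecules, the list of bonds that change, the level and the medium. It had no number from the calculation.

I read the structures myself. Partner A is `C[N-:3][N+:6]#[C:2]C(=O)OC`, which bears C2, N3 and N6, and partner B is `[CH:8]#[C:4]C`, which bears C4 and C8. C2 carries the ester group. N3 carries a methyl group. N6 sits between them. In the other molecule C4 carries a methyl group and C8 carries a hydrogen. The whole change is `COC(=O)[C:2]#[N+:6][N-:3]C.C[C:4]#[CH:8]>>COC(=O)[c:2]1[n:6][n:3](C)[cH:8][c:4]1C`. C2-C4 forms. N3-C8 forms. That closes a ring of five atoms, drawn in the product as `COC(=O)c1nn(C)cc1C`.

Now the forecast. The forecaster reasoned that the dipole is a reactive species and that the alkyne is unactivated but small. From that it expected a barrier on the low side for a cycloaddition. The forecaster thought that N3 is the nucleophilic end and should pair readily with the unsubstituted C8. So it expected N3-C8 to be the shorter of the two forming bonds at the transition state. The forecaster argued that the methyl group on C4 and the ester group on C2 should keep C2-C4 longer. The forecaster also reasoned that the reaction should release a great deal of energy, since a high-energy dipole becomes a stable ring. On that ground it expected an early transition state, and it expected both new bonds to be still long there.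

I go to the geometry of the saddle point. For the carbon-carbon contact the optimised structure has a C2-C4 distance of 2.34 Å at the transition state. The forecast of 2.35 Å for C2-C4 was 0.01 Å too long, which counts as a hit. I commit to that and take the other contact. There the same structure shows an N3-C8 distance of 2.41 Å. On this second distance, the forecast of 2.20 Å for N3-C8 was 0.21 Å too short. The guess that N3-C8 would be the shorter forming bond does not hold: it is the longer.

Next question: how far have the bonds come? I need a convention here: bond orders are Wiberg bond orders in the IAO basis and charges are IAO charges, at B3LYP-D3(BJ)/def2-SVP. With it, C2-C4 has covered 18% of the way to its product bond order at the transition state, and N3-C8 has covered 15% of the way to its product bond order. As to where the saddle point lies, the blind forecast that the transition state would be early holds: the transition state is early.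

What does bending each molecule cost? I need the energy convention before I answer: unless something else is named, an energy here is an electronic energy at B3LYP-D3(BJ)/def2-TZVP on geometries from B3LYP-D3(BJ)/def2-SVP in the gas phase, and a barrier is counted from the separated molecules. Then the electronic distortion energy of partner B at B3LYP-D3(BJ)/def2-SVP in the gas phase, 5.8 kcal/mol, is smaller than that of partner A, 12.4 kcal/mol. Set against these costs, I find an electronic interaction energy of -12.5 kcal/mol between the two distorted partners at the transition state at B3LYP-D3(BJ)/def2-SVP in the gas phase.

How high is the climb? I take the value at the reference level. The calculation gives a barrier in electronic energy above the separated molecules at B3LYP-D3(BJ)/def2-TZVP//B3LYP-D3(BJ)/def2-SVP in the gas phase that comes to 8.6 kcal/mol. For the height, the blind forecast of 12.5 kcal/mol for the barrier in electronic energy above the separated molecules at B3LYP-D3(BJ)/def2-TZVP//B3LYP-D3(BJ)/def2-SVP in the gas phase was 3.9 kcal/mol too high.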